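`[H]/[O+:6]=[C-:7]\O.C[CH2:5]CN>>C[CH:5](CN)[CH:7](O)[OH:6]`

Drawn here are a dihydroxycarbene, written with a formal positive charge on one oxygen and a formal negative charge on its carbon, and propylamine. The carbene carbon enters a bond between carbon and hydrogen of the amine's middle methylene group: C7-H5 forms, C7-C5 forms, C5-H5 breaks. Of these, has the methylene carbon-hydrogen bond, the new carbon-hydrogen bond or the new carbon-carbon bond come furthest at the transition state?

In the calculation, where the path begins, the two partners lie side by side in one complex.

The Wiberg bond orders (IAO basis, at B3LYP-D3(BJ)/def2-SVP) of the bonds that change, each at the reactant end of the path, at the transition state and at the product end: C7-H5 0.00, 0.74, 0.93; C7-C5 0.00, 0.51, 0.95; C5-H5 0.94, 0.18, 0.00; C7-O6 1.44, 1.21, 1.03.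

C5-H5 is the bond from the middle carbon of the propyl chain to one of its two hydrogens, and C7-C5 joins that carbon to the carbon between the two hydroxyl groups; of the bonds that form or break, C5-H5, which breaks, has come furthest at the transition state, 81% of its change in bond order, and C7-C5, which forms, least, 54%.

Over the bonds that form or break (C7-H5, C7-C5 and C5-H5), and not over those that only change their order, the synchronicity at the transition state comes to 0.88; at 1 all of them would have gone through the same share of their change in bond order.

The transition state has a single imaginary frequency of 1087i cm-1; of the stretching of the three forming and breaking bonds in that mode C5-H5 makes up the largest share, 89%.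

In e, and once more in the order reactant end of the path, transition state, product end, the named atoms bear these IAO charges, at B3LYP-D3(BJ)/def2-SVP: O6 -0.40, -0.47, -0.54; C7 0.07, 0.19, 0.29; H5 0.13, 0.17, 0.11; C5 -0.23, -0.26, -0.12.

C7 is the carbene carbon, flanked by two oxygen atoms that each hold a hydrogen; among the named atoms C7 has become more positive by 0.12 e on the way to the transition state, more than any other.

The Wiberg orders of an atom's own changing bonds, summed at the reactant end of the path, then at the transition state, then at the product end: C7 (C7-H5, C7-C5 and C7-O6): 1.44, 2.46, 2.91, with a value at the transition state that is neither its lowest nor its highest by as much as 0.10.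

For the insertion of the carbene carbon into the methylene group the computation arrives at a barrier of 40.9 kcal/mol in electronic energy above the separated molecules at ωB97M-V/def2-TZVP//B3LYP-D3(BJ)/def2-SVP in the gas phase.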